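What is the barrier of the step that turns `C[N+:3](C)([O-:8])[CH2:5][CH2:6]C(=O)C(F)(F)F` into `CN(C)O` and `C=CC(=O)C(F)(F)F`, and how many numbers can one saddle point carry as its barrier?

The bond H6-O8 forms, H6-C6 breaks, C5-N3 breaks, and C6-C5 rises to a double bond. In the reactant, written with its labels as `C[N+:3](C)([O-:8])[CH2:5][CH2:6]C(=O)C(F)(F)F`, O8 carries the negative formal charge and N3 the positive one. N3 is bonded to O8 and to C5, and C6 stands next to the carbonyl carbon that bears the trifluoromethyl group. Both products are neutral. In the calculated transition state, the carbonyl group is s-cis to the forming C6-C5 double bond.

Three questions are open. How high does this saddle point stand above the reactant? What happens to that height when the kind of energy changes? What happens when the level of theory changes, or when a continuum solvent enters?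

Barriers are counted from the reactant at its lowest located minimum; unless something else is named they are given in electronic energy, in the gas phase, at ωB97M-V/def2-TZVP//B3LYP-D3(BJ)/def2-SVP. The bare electronic energy is the starting point, and on that footing the step has a barrier in electronic energy above the reactant at its lowest located minimum at ωB97M-V/def2-TZVP//B3LYP-D3(BJ)/def2-SVP in the gas phase that comes to 11.8 kcal/mol.

Zero-point energy is the vibrational energy that a molecule retains even in its lowest vibrational state. With this term the step shows a barrier in electronic energy with zero-point energy above the reactant at its lowest located minimum at ωB97M-V/def2-TZVP//B3LYP-D3(BJ)/def2-SVP in the gas phase that comes to 8.4 kcal/mol. Enthalpy is the next kind of energy, and there the step has a barrier in enthalpy above the reactant at its lowest located minimum at ωB97M-V/def2-TZVP//B3LYP-D3(BJ)/def2-SVP in the gas phase that comes to 8.4 kcal/mol. Free energy comes next, as a barrier in free energy (harmonic, 1 atm) above the reactant at its lowest located minimum at ωB97M-V/def2-TZVP//B3LYP-D3(BJ)/def2-SVP in the gas phase that comes to 6.8 kcal/mol. At the level of the geometries, going from electronic energy to free energy (harmonic, 1 atm) at B3LYP-D3(BJ)/def2-SVP in the gas phase lowers the barrier, counted from the reactant at its lowest located minimum, by 5.0 kcal/mol. The treatment of the low modes is the next choice, and it gives a barrier in free energy (low modes after Grimme, 1 atm) above the reactant at its lowest located minimum at ωB97M-V/def2-TZVP//B3LYP-D3(BJ)/def2-SVP in the gas phase that comes to 7.6 kcal/mol. At the level of the geometries again, going from electronic energy to free energy (low modes after Grimme, 1 atm) at B3LYP-D3(BJ)/def2-SVP in the gas phase lowers the barrier, counted from the reactant at its lowest located minimum, by 4.1 kcal/mol. The standard state is the last choice among the kinds of energy, and the harmonic treatment then gives a barrier in free energy (harmonic, 1 M) above the reactant at its lowest located minimum at ωB97M-V/def2-TZVP//B3LYP-D3(BJ)/def2-SVP in the gas phase that comes to 6.8 kcal/mol. With the low modes treated as before, the step shows a barrier in free energy (low modes after Grimme, 1 M) above the reactant at its lowest located minimum at ωB97M-V/def2-TZVP//B3LYP-D3(BJ)/def2-SVP in the gas phase that comes to 7.6 kcal/mol.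

Now the structures stay fixed and the method changes. On the geometries optimised at B3LYP-D3(BJ)/def2-SVP, the saddle point's and those of the minima on both sides, the barrier in electronic energy above the reactant at its lowest located minimum in the gas phase comes to 9.3 kcal/mol at B3LYP-D3(BJ)/def2-SVP, 13.1 kcal/mol at M06-2X/6-31G(d), 10.3 kcal/mol at ωB97X-D/6-311+G(d,p), 9.4 kcal/mol at ωB97X-D/def2-SVP and 11.8 kcal/mol at ωB97M-V/def2-TZVP. Each of these can be set against the level of the geometries. For the first comparison, in electronic energy in the gas phase, the change from B3LYP-D3(BJ)/def2-SVP to M06-2X/6-31G(d)//B3LYP-D3(BJ)/def2-SVP raises the barrier, counted from the reactant at its lowest located minimum, by 3.8 kcal/mol. For the second, in electronic energy in the gas phase, the change from B3LYP-D3(BJ)/def2-SVP to ωB97X-D/6-311+G(d,p)//B3LYP-D3(BJ)/def2-SVP moves the barrier, counted from the reactant at its lowest located minimum, by 1.0 kcal/mol, which counts as about the same. For the third, in electronic energy in the gas phase, the change from B3LYP-D3(BJ)/def2-SVP to ωB97X-D/def2-SVP//B3LYP-D3(BJ)/def2-SVP moves the barrier, counted from the reactant at its lowest located minimum, by 0.1 kcal/mol, which counts as about the same.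

The last part of the third question remains. With the first model, going from the gas phase to a conductor-like polarizable continuum model of acetonitrile at B3LYP-D3(BJ)/def2-SVP, in electronic energy, raises the barrier, counted from the reactant at its lowest located minimum, by 4.5 kcal/mol. For the same solvent, going from the gas phase to the SMD (solvation model based on density) continuum model of acetonitrile at B3LYP-D3(BJ)/def2-SVP, in electronic energy, raises the barrier, counted from the reactant at its lowest located minimum, by 4.3 kcal/mol. In the other solvent, going from the gas phase to a conductor-like polarizable continuum model of toluene at B3LYP-D3(BJ)/def2-SVP, in electronic energy, raises the barrier, counted from the reactant at its lowest located minimum, by 2.4 kcal/mol. For that solvent too, going from the gas phase to the SMD (solvation model based on density) continuum model of toluene at B3LYP-D3(BJ)/def2-SVP, in electronic energy, raises the barrier, counted from the reactant at its lowest located minimum, by 1.8 kcal/mol.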